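`[Cl:8][C:5][Cl:6].C[C:7]#[C:4]C=O`

As a bench chemist I look first at what hangs on each reacting carbon. C5 is the carbene carbon, and it carries the two chlorines, Cl6 and Cl8. C7 and C4 are the two carbons of the triple bond. C7 carries a methyl group. C4 carries the formyl group, so the aldehyde carbon sits directly on the alkyne. The carbene is `[Cl:8][C:5][Cl:6]`, the alkyne is `C[C:7]#[C:4]C=O`, and the compound drawn on the right is `CC1=C(C=O)C1(Cl)Cl`.

As drawn, from left to right, this step is an addition of a singlet carbene to an alkyne (a cyclopropene forms).

Two bonds form in this step, C5-C7 and C5-C4, and the C7-C4 triple bond drops to a double bond. C5 keeps both chlorines as drawn. The methyl and formyl groups stay on their carbons. The product as drawn holds a three-membered ring with a double bond in it.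

From these structures one would expect a single transition state, with the path running in one stage. The forecaster pictured the empty orbital of C5 reaching into the triple bond, and it expected both new bonds to close only as the carbene pivoted.

C7 and C4 bear different groups. The forecaster reasoned that the formyl group would pull electron density away from C4. It reasoned that the methyl group would donate electrons toward C7. The forecaster thought the carbene electrophilic, so it expected the empty orbital to seek the methyl-bearing end, which it mistook for the electron-rich one; in fact the formyl group draws π density mainly from C7, making that the electron-poor end. C5-C7 was expected to change before C5-C4, with C5-C4 closing on the way down.

The height of the barrier was the next matter. The forecaster argued that the formyl group would deactivate the alkyne toward such a carbene. It reasoned that the ring with its double bond would also raise the barrier. The forecaster reasoned that a strongly exothermic step should have an early transition state.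

That is what a chemist can do with a pencil, so now to the calculation, and to the reaction followed from one end of its path to the other. The level is B3LYP-D3(BJ)/def2-SVP in the gas phase and the energies are given in electronic energy, unless something else is named; a barrier is counted from the complex of the two partners. Bond orders are Wiberg bond orders in the IAO basis.

How high is the climb from the complex? The climb comes out as a 2.6 kcal/mol barrier in electronic energy above the complex of the two partners at B3LYP-D3(BJ)/def2-SVP in the gas phase. Beside it stands a 5.6 kcal/mol barrier in electronic energy above the complex of the two partners at ωB97M-V/def2-TZVP//B3LYP-D3(BJ)/def2-SVP in the gas phase. On the height of that climb, the blind forecast of 10.0 kcal/mol for the barrier in electronic energy above the complex of the two partners at B3LYP-D3(BJ)/def2-SVP in the gas phase was 7.4 kcal/mol too high.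

Where on the path does the top of the climb lie? The transition state comes at 21% of the stretch of the path in which the bonds change. The blind forecast that the transition state would be early holds: judged by how far the bond changes have come, the transition state is early.

What matters to me next are the two contacts on C5, the one to C7 and the one to C4. 24% into the stretch of the path in which the bonds change, the electronic energy at B3LYP-D3(BJ)/def2-SVP in the gas phase stands at 2.5 kcal/mol above the complex of the two partners; C5-C7 is 2.20 Å long (bond order 0.26), C5-C4 is 2.59 Å long (0.20).

Do the two new bonds change together, or one after the other? C5-C7 is half changed at 37% of the stretch of the path in which the bonds change, and C5-C4 is half changed at 58% of that stretch. As for the sequence, the blind forecast that C5-C7 would change before C5-C4 along the path holds: along the path C5-C4 lags behind C5-C7.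

The overall shape of the path is the remaining question, and the one a chemist asks when wondering whether anything could be caught on the way. The forecast that the path would run in one stage holds: along the path the bonds change in one stage.

The same two contacts on C5 are worth a second look on the other side of the top. 74% into the stretch of the path in which the bonds change, the electronic energy at B3LYP-D3(BJ)/def2-SVP in the gas phase stands at 29.7 kcal/mol below the complex of the two partners; C5-C7 is 1.48 Å long (bond order 1.01), C5-C4 is 2.01 Å long (0.59). At 74% of that stretch the path is not yet at its end: the energy there lies 34.1 kcal/mol above the minimum at the product end of the path. The calculation gives a reaction energy of -63.8 kcal/mol in electronic energy between the minima at the two ends of the path at B3LYP-D3(BJ)/def2-SVP in the gas phase.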